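Take the step `Br/[CH:7]=[CH:1]/[CH:6]=[CH2:4].C[C:8](C=O)=[CH2:9]>>C[C@:8]1(C=O)[CH2:4][CH:6]=[CH:1][C@H:7](Br)[CH2:9]1` and look at what sits on the reacting atoms. C7 carries a bromine atom, and C4 is a bare methylene end. On the other partner, C8 carries a methyl group and a formyl group, and C9 is a methylene end.

Which bonds must change? C4-C8 and C7-C9 form. C6-C1 rises to a double bond, while C4-C6, C1-C7 and C8-C9 each drop to a single bond. The product `C[C@:8]1(C=O)[CH2:4][CH:6]=[CH:1][C@H:7](Br)[CH2:9]1` holds a ring of six carbon atoms. The step drawn here, read from left to right, is a Diels-Alder reaction. The transition state on this path is exo, and the carbonyl group on C8 is s-cis.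

What should the climb cost? The forecaster reasoned that the formyl group would draw electron density out of C8-C9. It expected only modest nucleophilicity from a diene with bromine on C7. The forecaster judged the link from C7 to C9 to be the less polarity-matched orientation, and it expected some extra cost from that. The forecaster expected the quaternary carbon C8 to slow the step as well. The forecaster assumed an ordinary diene and enal barrier as its base, plus a surcharge for both of these costs.

And the whole reaction? The forecaster reasoned that two pi bonds would become two sigma bonds in a new ring, and it expected a strongly downhill step. It expected the substituents to trim that only slightly.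

For what follows, unless something else is named, barriers are counted from the separated molecules and given in electronic energy, in the gas phase, at ωB97M-V/def2-TZVP//B3LYP-D3(BJ)/def2-SVP. How high is the climb? The calculation finds a barrier of 20.6 kcal/mol at ωB97M-V/def2-TZVP//B3LYP-D3(BJ)/def2-SVP in the gas phase, in electronic energy, above the separated molecules. The blind forecast of 23.0 kcal/mol for the barrier in electronic energy above the separated molecules at ωB97M-V/def2-TZVP//B3LYP-D3(BJ)/def2-SVP in the gas phase proved 2.4 kcal/mol too high.

Where does that count begin? You can also start it at the complex of the two partners. That start yields a barrier of 19.7 kcal/mol at ωB97M-V/def2-TZVP//B3LYP-D3(BJ)/def2-SVP in the gas phase, in electronic energy, above the complex of the two partners. Counted from the complex of the two partners the barrier in electronic energy at B3LYP-D3(BJ)/def2-SVP in the gas phase is 1.1 kcal/mol higher than counted from the separated molecules. Keep basis-set superposition in mind: with a double-zeta basis, partners that sit close use each other's basis functions, so the complex and the saddle point both come out a few kcal/mol too low relative to the separated molecules.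

Now keep every structure and change only the method. What do you get? Keeping the structures of the saddle point and of the minima on both sides as B3LYP-D3(BJ)/def2-SVP gave them, the barrier in electronic energy above the separated molecules in the gas phase is 13.8 kcal/mol at B3LYP-D3(BJ)/def2-SVP, 16.3 kcal/mol at M06-2X/6-31G(d), 19.8 kcal/mol at M06-2X/def2-TZVP, 14.9 kcal/mol at PBE0-D3(BJ)/def2-TZVP and 20.6 kcal/mol at ωB97M-V/def2-TZVP. Go through the shifts one at a time. In electronic energy in the gas phase, the change from B3LYP-D3(BJ)/def2-SVP to M06-2X/6-31G(d)//B3LYP-D3(BJ)/def2-SVP raises the barrier, counted from the separated molecules, by 2.5 kcal/mol. Then, in electronic energy in the gas phase, the change from B3LYP-D3(BJ)/def2-SVP to M06-2X/def2-TZVP//B3LYP-D3(BJ)/def2-SVP raises the barrier, counted from the separated molecules, by 6.0 kcal/mol. And, in electronic energy in the gas phase, the change from B3LYP-D3(BJ)/def2-SVP to PBE0-D3(BJ)/def2-TZVP//B3LYP-D3(BJ)/def2-SVP raises the barrier, counted from the separated molecules, by 1.1 kcal/mol.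

Where does the step lead? It comes with a reaction energy of -45.1 kcal/mol at ωB97M-V/def2-TZVP//B3LYP-D3(BJ)/def2-SVP in the gas phase, in electronic energy, between the separate, relaxed molecules of the two sides. The blind forecast of -34.0 kcal/mol for the reaction energy in electronic energy between the separate, relaxed molecules of the two sides at ωB97M-V/def2-TZVP//B3LYP-D3(BJ)/def2-SVP in the gas phase proved 11.1 kcal/mol too high. The path carries a reaction energy of -45.9 kcal/mol at ωB97M-V/def2-TZVP//B3LYP-D3(BJ)/def2-SVP in the gas phase, in electronic energy, between the minima at the two ends of the path. Another method reaches a reaction energy of -41.9 kcal/mol at B3LYP-D3(BJ)/def2-SVP in the gas phase, in electronic energy, between the minima at the two ends of the path.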